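`CC(C)[C:3]([C:5]1=[C:2]([CH3:6])CCC1)=[O:8]>>CC(C)/[C:3](=[C:5]1\CCC[C:2]1=[CH2:6])[OH:8]`

`Fc1cc(F)cc([C:3]([C:5]2=[C:2]([CH3:6])CCC2)=[O:8])c1>>Fc1cc(F)cc(/[C:3](=[C:5]2\CCC[C:2]2=[CH2:6])[OH:8])c1`

As drawn, from left to right, either reaction is a [1,5] sigmatropic shift of hydrogen from a methyl group, cis to the carbonyl group, to the oxygen of an enone or enal, giving a dienol.

Both reactions share one framework: a cyclopentene ring whose two alkene carbons carry a methyl group and a ketone carbonyl group. In the isopropyl member and in the 3,5-difluorophenyl member alike, C2 bears the methyl carbon C6, and C5 bears the carbonyl carbon C3, which is double-bonded to O8. The atom that migrates is H6, which starts on C6. The H6-C6 bond breaks and the H6-O8 bond forms in the same step, and the chain C6, C2, C5, C3, O8 carries the change in bonding between the two ends. C6-C2 rises to a double bond, and C5-C3 rises to a double bond. C2-C5 drops to a single bond, and C3-O8 drops to a single bond. The one group changed stands on C3: an isopropyl group in the isopropyl member, a 3,5-difluorophenyl group in the 3,5-difluorophenyl member. It is bonded directly to a reacting atom, C3, whose bonds to C5 and O8 both change order, and it lies one atom away from O8, the atom that receives H6. Each product is a dienol: C6 is a methylene end on C2, O8 is a hydroxyl oxygen carrying the former H6, and C3 holds its group on the enol double bond to C5.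

At 1.0 kcal/mol or less a gap counts as too close to call; a barrier means, for both members, the height above the reactant at its lowest located minimum; every barrier below is an electronic energy in the gas phase; the energies at both levels rest on the geometries optimised at B3LYP-D3(BJ)/def2-SVP. At B3LYP-D3(BJ)/def2-SVP the calculation gives 29.2 kcal/mol for the isopropyl member and 28.0 kcal/mol for the 3,5-difluorophenyl member; the gap is 1.2 kcal/mol, and the lower barrier is the 3,5-difluorophenyl member's. For the isopropyl member the barrier at ωB97M-V/def2-TZVP is 32.3 kcal/mol, for the 3,5-difluorophenyl member it is 31.6 kcal/mol; the gap, 0.7 kcal/mol, is too close to call. The barriers move by +3.1 kcal/mol for the isopropyl member and by +3.6 kcal/mol for the 3,5-difluorophenyl member between B3LYP-D3(BJ)/def2-SVP and ωB97M-V/def2-TZVP; taken as the 3,5-difluorophenyl member's barrier less the isopropyl member's, the gap is -1.2 kcal/mol at B3LYP-D3(BJ)/def2-SVP and -0.7 kcal/mol at ωB97M-V/def2-TZVP, a move of 0.5 kcal/mol. Across 93 counted pairs of 86 reactions in this class, by size, the median move is 2.8 kcal/mol for a barrier and 0.3 kcal/mol for a gap, and eight gaps of ten move by 0.7 kcal/mol or less; 36 of the pairs have a gap that is called at B3LYP-D3(BJ)/def2-SVP: at ωB97M-V/def2-TZVP the order is kept in 29 of these, turned round in none and too close to call in 7; this pair is among those counted. Turning to a further pair of the class, the estimate of the gap at ωB97M-V/def2-TZVP is the gap at B3LYP-D3(BJ)/def2-SVP, to within 0.7 kcal/mol in eight cases of ten; against a gap's 0.3 kcal/mol, a barrier's own median move is 2.8 kcal/mol: twice as much or more; what is counted is what the change of level does to a pair's gap, not the error of either level. Worked on this pair: a move of 0.5 kcal/mol, within the allowance of 0.7 kcal/mol; the pair's order, called at B3LYP-D3(BJ)/def2-SVP, comes too close to call at ωB97M-V/def2-TZVP.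

How often such an estimate holds was counted on some computed cases of the class; for further cases it may hold less often.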